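`C/[CH:9]=[CH:5]/[CH2:4][SiH2:3]c1cccnc1`

Start at silicon. Si3 carries two hydrogens and a pyridine ring, bound through a ring carbon that has one ring carbon between it and the ring nitrogen, and its fourth bond goes to the methylene carbon C4. Next to C4 sits C5, a carbon with one hydrogen, and C5 is joined by a double bond to C9, which carries one hydrogen and a methyl group. So the silyl group stands on one end of a chain of three carbons, and the double bond lies at the other end, next to the methyl group. The reaction as drawn is `C/[CH:9]=[CH:5]/[CH2:4][SiH2:3]c1cccnc1>>C[C@@H:9]([CH:5]=[CH2:4])[SiH2:3]c1cccnc1`.

Set the two sides next to each other. Si3-C9 forms and Si3-C4 breaks. C4-C5 rises to a double bond and C5-C9 drops to a single bond. C4 keeps its two hydrogens, C5 and C9 keep one each, and the methyl group stays on C9. The pyridine ring and the two hydrogens on Si3 stand on both sides as drawn. C9 carries four different groups on the right, and the drawing fixes one configuration there. As drawn, from left to right, this step is a 1,3-silyl shift of an allylsilane.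

The path runs in one stage. Two conventions apply from here on. The level is B3LYP-D3(BJ)/def2-SVP in the gas phase and the energies are given in electronic energy, unless something else is named; a barrier is counted from the minimum at the reactant end of the path. Bond orders are Wiberg bond orders in the IAO basis.

Take the distances from Si3 to C9 and to C4. 25% into the stretch of the path in which the bonds change, the electronic energy at B3LYP-D3(BJ)/def2-SVP in the gas phase stands at 38.3 kcal/mol above the minimum at the reactant end of the path; Si3-C9 is 2.54 Å long (bond order 0.09), Si3-C4 is 2.03 Å long (0.63).

How high is the barrier to the transition state? The calculation gives a 48.4 kcal/mol barrier in electronic energy above the minimum at the reactant end of the path at B3LYP-D3(BJ)/def2-SVP in the gas phase. Beside it stands a 45.8 kcal/mol barrier in electronic energy above the minimum at the reactant end of the path at ωB97M-V/def2-TZVP//B3LYP-D3(BJ)/def2-SVP in the gas phase.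

Where on the path does the transition state lie? The transition state lies at 52% of the stretch of the path in which the bonds change.

How far have the forming and breaking bonds changed there in bond order? The two forming and breaking bonds have made 52% of their change in bond order at the transition state, on average: by that measure (under 40% early, over 60% late) it is central; where it lies on the way, in per cent of the stretch, is another measure.

What do Si3-C9 and Si3-C4 look like at that point? 52% into the stretch of the path in which the bonds change, the electronic energy at B3LYP-D3(BJ)/def2-SVP in the gas phase stands at 48.4 kcal/mol above the minimum at the reactant end of the path; Si3-C9 is 2.29 Å long (bond order 0.29), Si3-C4 is 2.33 Å long (0.27). At 52% of that stretch the path is not yet at its end: the energy there lies 44.9 kcal/mol above the minimum at the product end of the path. The step comes with a reaction energy of 3.5 kcal/mol in electronic energy between the minima at the two ends of the path at B3LYP-D3(BJ)/def2-SVP in the gas phase.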